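Question: for the rearrangement `C[O:3][C@:7](C)(N)[CH2:6][CH2:8]C>>C[O:3][CH2:6][C@:7](C)(N)[CH2:8]C`, say which bonds change, in what sequence they do so along the path, where the transition state lies and how high the barrier is.

Start from the reactant as drawn, `C[O:3][C@:7](C)(N)[CH2:6][CH2:8]C`. C7 is a quaternary carbon that bears four groups: the methoxy oxygen O3, an amino group, a methyl group and the methylene C6. C6 is in turn joined to the methylene C8, which carries a terminal methyl group. In the product, `C[O:3][CH2:6][C@:7](C)(N)[CH2:8]C`, C7 keeps its amino and methyl groups and its link to C6. The oxygen now sits on C6, and C8 sits on C7. Four bonds therefore change. C7-O3 breaks and C6-C8 breaks. C6-O3 forms and C7-C8 forms. The four reacting atoms O3, C6, C7 and C8 make up a ring of four atoms at the transition state.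

What would one expect from the structures alone? The forecaster reasoned that the nitrogen lone pair on C7 would stabilise positive character there, so that the departure of O3 from C7 should be the natural opening motion. It thought that the oxygen, having lone pairs, could bridge readily and would begin to bond to C6 while still partly attached to C7. The ethyl group was expected to bridge poorly, so its shift should come only afterwards. The forecaster concluded that C6-O3 would change before C7-C8 and that the path would run in two stages over one saddle point. It argued that the barrier should be large because two strong sigma bonds would have to give way in a four-centre arrangement with no outside help, and it expected the amino group and the bridging oxygen to ease this somewhat. The forecaster judged that the reorganisation would be spread over the whole path and that the product would be of like stability, so the transition state should be central.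

Now the calculation, with its conventions stated once: barriers are counted from the minimum at the reactant end of the path; unless something else is named they are given in electronic energy, in the gas phase, at B3LYP-D3(BJ)/def2-SVP; bond orders are Wiberg bond orders in the IAO basis and charges are IAO charges.

Look at the carbon-oxygen bond on C7 near the reactant end: at 1% of the stretch of the path in which the bonds change the electronic energy at B3LYP-D3(BJ)/def2-SVP in the gas phase is 22.5 kcal/mol above the minimum at the reactant end of the path, with C7-C8 at 2.58 Å (bond order 0.01), C6-O3 at 2.40 Å (0.02), C6-C8 at 1.53 Å (1.00), C7-O3 at 1.74 Å (0.71). As for the sequence among the breaking bonds, along the path C6-C8 lags behind C7-O3. The same bond can be set against the new carbon-oxygen bond: along the path C7-O3 changes before C6-O3. On the pair of forming bonds, the blind forecast that C6-O3 would change before C7-C8 along the path has the numbers leaning in its favour: near the product end they put C6-O3 ahead, though not by enough on every measure for a firm call. The forecast that the path would run in two stages does not hold: along the path the bonds change in one stage.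

Where is the top of the path? The transition state comes at 62% of the stretch of the path in which the bonds change. Regarding its position, the blind forecast that the transition state would be central holds: judged by how far the bond changes have come, the transition state is central.

The climb to that point comes out as an 89.0 kcal/mol barrier in electronic energy above the minimum at the reactant end of the path at B3LYP-D3(BJ)/def2-SVP in the gas phase. A single-point energy on the same geometry yields a 93.0 kcal/mol barrier in electronic energy above the minimum at the reactant end of the path at ωB97M-V/def2-TZVP//B3LYP-D3(BJ)/def2-SVP in the gas phase. For the height, the blind forecast of 55.0 kcal/mol for the barrier in electronic energy above the minimum at the reactant end of the path at B3LYP-D3(BJ)/def2-SVP in the gas phase was 34.0 kcal/mol too low.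

What remains is to look at the two new bonds near the product end: at 97% of the stretch of the path in which the bonds change the electronic energy at B3LYP-D3(BJ)/def2-SVP in the gas phase is 36.0 kcal/mol above the minimum at the reactant end of the path, with C7-C8 at 1.92 Å (bond order 0.82), C6-O3 at 1.47 Å (0.92), C6-C8 at 2.46 Å (0.02), C7-O3 at 2.46 Å (0.03).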